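Which bonds change in the step `[H]/[C-:3]=[N+:1](/C(N)O)[CH2:5]C>>C[CH2:5]/[CH:3]=[N:1]\C(N)O`, and what correction does its barrier take? On the reacting atoms of the reactant, C3 is a terminal carbon bearing a single hydrogen, and N1 bears two carbon groups: C5, the methylene end of an ethyl group, and a carbon that carries an amino group and a hydroxyl group. A class here gathers steps in which the same bonds change; in this step a carbon-carbon bond forms and a carbon-nitrogen bond breaks; its fellow members are steps that start from one molecule, from a public data set, recomputed here. Of a structure only the changing bonds, and which of them have an atom in common, decide on membership; 10 non-hydrogen atoms is the largest member's size. The reactant is one molecule with two formal charges on neighbouring atoms, minus on C3 and plus on N1, and these two atoms are joined by a double bond. It is neutral overall. C5 stands next to N1 and two bonds from C3, along the chain C3, N1, C5, and its other carbon neighbour is the methyl end of the ethyl group. The two changing bonds share C5: C5-C3 forms and C5-N1 breaks in the same step. C5 is the one atom that changes partner, and the ethyl group is the unit that it carries from N1 to C3. In the product, an imine, the new bond is C5-C3. C3 now bears the ethyl group and its hydrogen, N1 bears a single carbon group, and neither atom carries a formal charge.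

In this class one molecule passes through the saddle point; level, geometries and harmonic frequencies: B3LYP-D3(BJ)/def2-SVP; an ideal gas, 298.15 K, 1 atm; barriers count from the minimum at the reactant end of the path. To reach a free energy of activation the electronic barrier is corrected for zero-point energy, for thermal enthalpy and, through minus the temperature times its change, for entropy. This step's barrier goes from 71.5 kcal/mol in electronic energy to 68.8 kcal/mol in free energy: by -2.7 kcal/mol. A lone molecule gives up neither its translation nor much of its rotation on the way up, so the entropy term stays small: -0.9 kcal/mol. Four in five of 135 counted steps of the class show a correction from -3.1 kcal/mol to -0.2 kcal/mol, median -1.6 kcal/mol; this step's correction lies inside that range. A margin of 1.5 kcal/mol around the electronic barrier less 1.6 kcal/mol took in at least four in five of these steps: keep it for a further step. Here: 71.5 kcal/mol less 1.6 kcal/mol leaves 69.9 kcal/mol, against 68.8 kcal/mol computed: 1.1 kcal/mol apart, inside the margin. On the same geometries the more reliable ωB97M-V/def2-TZVP gives this step an electronic barrier of 63.4 kcal/mol.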